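`C[C:1]1=[C:3](C)[C@H:7](c2ccco2)[C:5]1=O`

A: A methyl group sits on C1, a second methyl group sits on C3, and C7 carries a hydrogen and a furyl ring. C5 is the carbonyl carbon, bonded to C1 and to C7, and C1 and C3 share a double bond. The ring that holds these atoms is drawn four-membered.

B: Show me the step as drawn, with its labels.

A: Here it is: `C[C:1]1=[C:3](C)[C@H:7](c2ccco2)[C:5]1=O>>C[C:1](/[C:3](C)=[CH:7]\c1ccco1)=[C:5]=O`.

B: What do we call it?

A: As drawn, from left to right, this step is an electrocyclic ring opening of a cyclobutenone to a vinylketene.

B: Then read the bonds off the two structures. Which ones change?

A: C5-C7 breaks. C5-C1 rises to a double bond, and C3-C7 rises to a double bond, while C1-C3 drops to a single bond. The oxygen stays on C5, and the furyl ring stays on C7. The two methyl groups stay where they are.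

B: Suppose we had only these structures. What would one look for in the height of the climb?

A: The furyl ring on C7 should overlap with the p orbital developing there as C5-C7 stretches. The forecaster reasoned that the new C3-C7 double bond would sit in conjugation with the furyl ring. It reasoned that the methyl groups on C1 and C3 should add some stabilization to the conjugated framework. The forecaster concluded that this ring should open more easily than a bare one.

B: And the place of the transition state along the path?

A: The forecaster judged the two ends to be roughly balanced in energy, and it concluded that the transition state should be central.

B: Would anything interrupt the motion on the way?

A: The forecaster pictured a single concerted unfolding with no intermediate, and it concluded that the path would run in one stage.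

B: Good, now to the calculation. On what footing do we compare the points of the path?

A: The level is B3LYP-D3(BJ)/def2-SVP in the gas phase and the energies are given in electronic energy, unless something else is named; a barrier is counted from the minimum at the reactant end of the path. For the bonds, by bond order is meant the Wiberg bond order in the IAO basis.

B: Which bond do we watch?

A: We watch C5-C7, the one bond that breaks.

B: Where do C5 and C7 stand near the start of the stretch in which the bonds change?

A: 5% into the stretch of the path in which the bonds change, the electronic energy at B3LYP-D3(BJ)/def2-SVP in the gas phase stands at 11.9 kcal/mol above the minimum at the reactant end of the path; C5-C7 is 1.69 Å long (bond order 0.80).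

B: Now the saddle point. Where along that stretch does it come?

A: The transition state comes at 55% of the stretch of the path in which the bonds change.

B: How high is it?

A: The climb comes out as a 26.7 kcal/mol barrier in electronic energy above the minimum at the reactant end of the path at B3LYP-D3(BJ)/def2-SVP in the gas phase, with a 31.0 kcal/mol barrier in electronic energy above the minimum at the reactant end of the path at ωB97M-V/def2-TZVP//B3LYP-D3(BJ)/def2-SVP in the gas phase beside it. On the height, the blind forecast of 26.0 kcal/mol for the barrier in electronic energy above the minimum at the reactant end of the path at B3LYP-D3(BJ)/def2-SVP in the gas phase came out 0.7 kcal/mol too low, which counts as a hit.

B: And where does the breaking bond pass its own midpoint?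

A: C5-C7 reaches half of its change at 46% of the stretch of the path in which the bonds change. The blind forecast that the transition state would be central does not hold: judged by how far the bond changes have come, the transition state is late.

B: What about the shape of the whole profile?

A: As for the number of stages, the forecast that the path would run in one stage holds: the path runs in one stage.

B: Take the same bond once more, on the far side of the saddle point. What is there to see at the last point of the stretch?

A: 99% into the stretch of the path in which the bonds change, the electronic energy at B3LYP-D3(BJ)/def2-SVP in the gas phase stands at 17.0 kcal/mol above the minimum at the reactant end of the path; C5-C7 is 2.58 Å long (bond order 0.09). The point at 99% of that stretch is not the path's end: its energy stands 15.1 kcal/mol above the minimum at the product end of the path. The calculation gives a 1.9 kcal/mol reaction energy in electronic energy between the minima at the two ends of the path at B3LYP-D3(BJ)/def2-SVP in the gas phase.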